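The forecaster thought at once of methane leaving the alcohol carbon in a single event. The reactant is `CC(O)C(C)(C)C(N)=O`, and the labelled step is `CC(C)(C(N)=O)[CH:2]([OH:7])[CH3:6]>>[H]/[O+:7]=[C-:2]/C(C)(C)C(N)=O.[CH4:6]`. As drawn, C2 carries the hydrogen H2, the hydroxyl oxygen O7, the methyl carbon C6 and a quaternary carbon that bears two methyl groups and the amide group. Between reactant and products, C2-H2 breaks, C2-C6 breaks and C6-H2 forms, so H2 and the methyl group leave as methane, `[CH4:6]`. The other product, `[H]/[O+:7]=[C-:2]/C(C)(C)C(N)=O`, keeps a two-coordinate C2, drawn with a negative formal charge beside a positively charged O7. The three reacting atoms C2, H2 and C6 make up a three-membered ring at the saddle point.

The forecaster reasoned that the species left behind is a hydroxycarbene. It reasoned that a lone pair on oxygen would make this carbene tolerable, and it expected the product nevertheless to lie high in energy. The forecaster pictured the step as the reverse of a carbene inserting into a carbon-hydrogen bond of methane. It assumed that such an insertion costs only a small increment, so the forward barrier should come close to the whole energy cost of the reaction plus that increment. The quaternary carbon and its amide group were thought to be spectators. On geometry, the forecaster argued that a product so high above the reactant should give a product-like saddle point. It expected the bond from C2 to the methyl carbon to be well stretched, and it expected the new bond from H2 to the methyl carbon to be close to complete. The forecaster concluded that the transition state would be late.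

The geometry comes next. The calculation gives a three-centre arrangement with C6-H2 at 1.45 Å and C2-H2 at 1.20 Å and C2-C6 at 2.32 Å at the transition state. Of the two bonds to the bridging hydrogen, C6-H2 at the transition state, 1.45 Å, is longer than C2-H2, 1.20 Å. For what follows, the bond orders are of Wiberg's kind, in the IAO basis and the charges are IAO charges, at B3LYP-D3(BJ)/def2-SVP on the data set's geometries. The calculation gives C6-H2 with a bond order of 0.29 at the transition state, C2-H2 with a bond order of 0.65 and C2-C6 with a bond order of 0.57. The bond to oxygen appears as C2-O7 with a bond order of 1.14. On how far each bond has come: C6-H2 has made 30% of its change in bond order, C2-H2 has made 31% of its change in bond order, and C2-C6 has made 43% of its change in bond order. Over all of them, on average the three forming and breaking bonds stand at 35% of their change in bond order. By bond order, C6-H2 falls short of the nearly complete bond that the forecaster expected. The charges at the ring atoms show C2 with a charge of -0.02 e, H2 with a charge of 0.18 e and C6 with a charge of -0.52 e.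

The question of height remains, and a convention is needed: barriers are counted from the reactant as the data set optimised it on its own; unless something else is named they are given in electronic energy, in the gas phase, at B3LYP-D3/TZVP. The saddle point and the energies, at B3LYP-D3/TZVP, come from the RGD1 data set, which assigned the saddle point to this reaction with a trained classifier and reports no path followed from it at a DFT level; ours, on the data set's geometries, are the bond orders and charges, at B3LYP-D3(BJ)/def2-SVP. For the loss of methane the calculation gives a barrier in electronic energy at B3LYP-D3/TZVP in the gas phase (above the reactant as the data set optimised it on its own) that comes to 86.2 kcal/mol. The two sides are separated by a reaction energy of 63.0 kcal/mol in electronic energy at B3LYP-D3/TZVP in the gas phase (between the molecules of the two sides, each as the data set optimised it on its own). For the back reaction, the insertion into methane, the calculation gives a reverse barrier in electronic energy at B3LYP-D3/TZVP in the gas phase (above the separate products, each as the data set optimised it on its own) that comes to 23.2 kcal/mol. At this level, the insertion thus costs more than the small increment that the forecaster assumed.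

The verdicts are taken item by item. On the barrier: the blind forecast of 86.0 kcal/mol for the barrier in electronic energy at B3LYP-D3/TZVP in the gas phase (above the reactant as the data set optimised it on its own) was 0.2 kcal/mol too low, which counts as a hit. On the forming bond: the blind forecast of 1.45 Å for C6-H2 at the transition state was exactly right, which counts as a hit. On the breaking carbon-carbon bond: the forecast of 2.20 Å for C2-C6 was 0.12 Å too short, which counts as a hit. On the position of the saddle point: the blind forecast that the transition state would be late does not hold: the transition state is early.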